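Let us look at the groups around the reacting atoms in `CS[C:10]1=[CH:3][C@H:8]2[C:1](C(F)(F)F)=[CH:6][C@@H:11]1[C:7](=O)[O:5]2>>O=[C:7]=[O:5].CS[c:10]1[cH:11][cH:6][c:1](C(F)(F)F)[cH:8][cH:3]1`. The bridgehead C8 carries the ring oxygen O5 and sits next to C1, which bears the trifluoromethyl group. The other bridgehead, C11, carries the carbonyl carbon C7 and sits next to C10, which bears the methylthio group. The step drawn here, read from left to right, is a retro-Diels-Alder loss of carbon dioxide from the bicyclic adduct of a 2-pyrone and an alkyne. We see two bonds break, C11-C7 and C8-O5, and C7 leaves with O5 and its carbonyl oxygen as carbon dioxide. The six ring carbons that stay behind become the benzene ring on the right, with both groups still attached.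

What should this cost, and what should it pay? The forecaster reasoned that a bicyclic frame with two isolated alkenes would give way to a benzene ring and a very stable linear molecule. It expected a large driving force from that exchange. The ring taking shape at the saddle point would also ease the climb. The forecaster judged that this would bring the barrier below that of an unactivated bicyclic relative. The methylthio group should ease the breaking of C8-O5, and the trifluoromethyl group should slightly retard the step.

So how high is the climb? What follows is electronic energy at ωB97M-V/def2-TZVP on geometries from B3LYP-D3(BJ)/def2-SVP in the gas phase wherever nothing else is named, with each barrier counted from the reactant at its lowest located minimum. The saddle point stands at a barrier in electronic energy above the reactant at its lowest located minimum at ωB97M-V/def2-TZVP//B3LYP-D3(BJ)/def2-SVP in the gas phase that comes to 17.6 kcal/mol. The blind forecast of 27.0 kcal/mol for the barrier in electronic energy above the reactant at its lowest located minimum at ωB97M-V/def2-TZVP//B3LYP-D3(BJ)/def2-SVP in the gas phase lies 9.4 kcal/mol over the calculated value.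

Where else can we start the count? A second starting point is the minimum at the reactant end of the path, and from there we have a barrier in electronic energy above the minimum at the reactant end of the path at ωB97M-V/def2-TZVP//B3LYP-D3(BJ)/def2-SVP in the gas phase that comes to 17.6 kcal/mol.

Now we keep the geometries and change the level: the barrier in electronic energy above the reactant at its lowest located minimum in the gas phase, always with the saddle point and the minima on both sides as optimised at B3LYP-D3(BJ)/def2-SVP, comes to 12.4 kcal/mol at B3LYP-D3(BJ)/def2-SVP, 19.0 kcal/mol at M06-2X/6-31G(d), 16.3 kcal/mol at ωB97X-D/6-311+G(d,p), 17.9 kcal/mol at ωB97X-D/def2-SVP and 17.6 kcal/mol at ωB97M-V/def2-TZVP. Taking the geometry's own level as reference, going from B3LYP-D3(BJ)/def2-SVP to M06-2X/6-31G(d)//B3LYP-D3(BJ)/def2-SVP, in electronic energy in the gas phase, raises the barrier, counted from the reactant at its lowest located minimum, by 6.6 kcal/mol. In the same way, going from B3LYP-D3(BJ)/def2-SVP to ωB97X-D/6-311+G(d,p)//B3LYP-D3(BJ)/def2-SVP, in electronic energy in the gas phase, raises the barrier, counted from the reactant at its lowest located minimum, by 3.9 kcal/mol. The third comparison runs alike: going from B3LYP-D3(BJ)/def2-SVP to ωB97X-D/def2-SVP//B3LYP-D3(BJ)/def2-SVP, in electronic energy in the gas phase, raises the barrier, counted from the reactant at its lowest located minimum, by 5.5 kcal/mol.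

Where does the step lead? The path ends at a -48.3 kcal/mol reaction energy in electronic energy between the minima at the two ends of the path at ωB97M-V/def2-TZVP//B3LYP-D3(BJ)/def2-SVP in the gas phase. The geometry's own level has a -53.6 kcal/mol reaction energy in electronic energy between the minima at the two ends of the path at B3LYP-D3(BJ)/def2-SVP in the gas phase. The separated products give a -44.4 kcal/mol reaction energy in electronic energy between the separate, relaxed molecules of the two sides at ωB97M-V/def2-TZVP//B3LYP-D3(BJ)/def2-SVP in the gas phase. The blind forecast of -52.0 kcal/mol for the reaction energy in electronic energy between the separate, relaxed molecules of the two sides at ωB97M-V/def2-TZVP//B3LYP-D3(BJ)/def2-SVP in the gas phase lies 7.6 kcal/mol under the calculated value.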